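For this step, `c1cc(sc1)Cn1[c:5]([Cl:3])c(c(cc1)=O)Cc1c(Cl)cccc1C.c1[c:9](cccc1)[O-:1]>>n1(ccc(c(Cc2c(cccc2C)Cl)[c:5]1[O:1][c:9]1ccccc1)=O)Cc1cccs1.[Cl-:3]`, how high is the barrier, and how long are the two changing bonds at the saddle point?

In a blind forecast from the structures alone, the forecaster thought that negative charge pushed in at C5 could flow onto the ring carbonyl oxygen. That flow was expected to be the main activating feature. The forecaster reasoned that the ring nitrogen would work against it. Its lone pair should donate into the carbonyl, so C5 was expected to be only moderately electrophilic. Phenoxide was expected to be a rather weak nucleophile, since its charge should be well stabilised. The forecaster judged that the thienylmethyl group on nitrogen and the benzyl group on the neighbouring carbon would add some cost at C5. The forecaster assumed that phenoxide and substrate would be bound to each other before the climb, so the price of association should be largely paid. Some free energy would be lost as the pair tightened. The forecaster concluded that these gains and costs would fix the height of the barrier.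

The two bonds came next in the reasoning. With chloride as a good leaving group, the forecaster expected a single transition state near the top of the addition. The forecaster expected C5-O1 to be well formed but long there. C5-Cl3 should be stretched from its normal length as C5 pyramidalised and charge built up in the ring.

Now let us leave expectation and turn to the calculation. As drawn, C5-O1 forms and C5-Cl3 breaks, and those are the two bonds to watch.

The change drawn is an attack of an anionic nucleophile at a halogen-bearing aromatic carbon.

Gas-phase free energy (low modes treated after Grimme, 298 K, 1 atm) is meant, measured from the complex of the two partners, except where stated.

The source of both geometries and energies is the neural network potential OrbMol v2.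

How high, then? The calculation finds a barrier of 15.7 kcal/mol. The blind guess of 18.0 kcal/mol for the barrier turned out 2.3 kcal/mol too high. The step as a whole has a -23.2 kcal/mol reaction energy between the minima at either end, where the products stay together as one complex. The barrier rests on one starting conformer.

Next, look at the saddle point itself, and let me define two terms before we do. GFN2-xTB gave charges and Wiberg bond orders. This picture has a C5-O1 bond order of 0.47 at the transition state and a C5-Cl3 bond order of 0.88. On the phenoxide side there is also a C9-O1 bond order of 1.17.

Now for your lengths, one bond at a time. On the oxygen side, the optimised structures show C5-O1 measuring 1.37 Å in the path's last minimum and a C5-O1 distance of 1.80 Å at the saddle point. The forecast of 1.88 Å for C5-O1 came out 0.08 Å too long. On the chlorine side, the same structures show C5-Cl3 measuring 1.73 Å at the start of the path and a C5-Cl3 distance of 1.80 Å at the saddle. The forecast of 2.05 Å for C5-Cl3 lay 0.25 Å too long. The potential was built to copy ωB97M-V in def2-TZVPD. A correction fitted to DFT on like steps lowered the energy of the saddle point by three tenths of a kcal/mol.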